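How close can a reader of structures come to the barrier and the transition state of this step, with no computer at hand?

Start with what the forecaster could see, and what not. The forecaster could see the structures, the bonds that change, the level and the medium, and it could see no number of the calculation. Put the same drawing in front of you: `[CH:3]#[N+:4][NH-:1].CC(C)O[C:8]1=[CH:9]CCC1>>CC(C)O[C@:8]12CCC[C@H:9]1[NH:1][N:4]=[CH:3]2`. As drawn, from left to right, this step is a 1,3-dipolar cycloaddition of a nitrile imine to an alkene. Partner A is `[CH:3]#[N+:4][NH-:1]`, which bears N1, C3 and N4, and partner B is `CC(C)O[C:8]1=[CH:9]CCC1`, which bears C8 and C9.

Read the drawing slowly. Partner A is a chain of three atoms, C3, N4 and N1, with a hydrogen on each end. In partner B, C8 carries the isopropoxy group and sits in a five-membered ring, joined by a double bond to C9, which carries a hydrogen. Two bonds form, C3-C8 and N1-C9, and the chain of partner A closes onto the alkene carbons as a new ring of five atoms. C8-C9 drops to a single bond. In the product, the new ring shares that bond with the old ring, and C3-N4 has dropped from a triple to a double bond.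

Now follow the forecaster's reasoning. The forecaster reasoned that a small dipole with only hydrogen on its ends would have a small frontier orbital gap. It expected the alkoxy group to raise the alkene's occupied orbital. The forecaster concluded that the two partners would match well and that the barrier would lie below that of an unactivated alkene. The forecaster pictured C8 becoming a fully substituted carbon inside its ring. It reasoned that a forming carbon-carbon bond would reach further than a carbon-nitrogen one. It concluded that C3-C8 would be long and that N1-C9 would be longer still. The forecaster expected a strongly exothermic ring closure and a transition state that resembled the reactants. It judged that the alkene would be only slightly pyramidalized and the dipole nearly linear, and it concluded that the transition state would be early.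

Here the calculation takes over. For the energies below, unless the sentence names something else, read every energy as electronic energy with zero-point energy at ωB97M-V/def2-TZVP on geometries from B3LYP-D3(BJ)/def2-SVP in the gas phase and every barrier as measured from the separated molecules. The path runs in one stage. Across the whole step the calculation gives a reaction energy of -59.3 kcal/mol in electronic energy with zero-point energy between the separate, relaxed molecules of the two sides at ωB97M-V/def2-TZVP//B3LYP-D3(BJ)/def2-SVP in the gas phase.

What does the climb to the saddle point cost each partner? The electronic distortion energy of partner A at B3LYP-D3(BJ)/def2-SVP in the gas phase, 16.3 kcal/mol, is larger than that of partner B, 7.0 kcal/mol. Set beside the contact between the distorted partners, the 16.3 kcal/mol of electronic energy to distort partner A, the 7.0 kcal/mol of electronic energy to distort partner B and the electronic interaction energy of -15.3 kcal/mol between them add up to the barrier of 8.0 kcal/mol in electronic energy above the separated molecules at B3LYP-D3(BJ)/def2-SVP in the gas phase. The reference figure for this step is a barrier that comes to 13.6 kcal/mol in electronic energy with zero-point energy above the separated molecules at ωB97M-V/def2-TZVP//B3LYP-D3(BJ)/def2-SVP in the gas phase. The blind forecast of 10.0 kcal/mol for the barrier in electronic energy with zero-point energy above the separated molecules at ωB97M-V/def2-TZVP//B3LYP-D3(BJ)/def2-SVP in the gas phase lies 3.6 kcal/mol under the calculated value.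

Now look at the two new contacts in the saddle point itself. The optimised structure has C3-C8 measuring 2.19 Å at the transition state, set against C3-C8 measuring 1.52 Å at the product end of the path. The blind forecast of 2.25 Å for C3-C8 at the transition state is 0.06 Å longer than the calculated value and counts as a hit. Across the new ring, the other contact is N1-C9 measuring 2.44 Å, set against N1-C9 measuring 1.47 Å at the product end of the path. The blind forecast of 2.45 Å for N1-C9 at the transition state is 0.01 Å longer than the calculated value and counts as a hit.

The lengths leave one question open: how far have the bonds come? To follow that, by bond order is meant the Wiberg bond order in the IAO basis, by charge the IAO charge, at B3LYP-D3(BJ)/def2-SVP. The saddle point carries a bond order of 0.30 for C3-C8 at the transition state and a bond order of 0.24 for N1-C9. The bonds already present in the partners show a bond order of 1.50 for C8-C9, a bond order of 2.07 for C3-N4 and a bond order of 1.45 for N4-N1. Between the partners, partner B has given up 0.05 e of charge at the transition state, and partner A has taken up 0.05 e of charge at the transition state. C3-C8 has covered 31% of the way to its product bond order at the transition state, and N1-C9 has covered 24% of the way to its product bond order. On average the two forming bonds stand at 28% of their change in bond order. On the look of the transition state, the blind forecast that the transition state would be early holds: the saddle point is early.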